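For the step `C[C:6](=[O:3])[C:5](C(F)(F)F)=[C:2]=[O:9].CO[C:7]#[CH:1]>>CO[c:7]1[o:3][c:6](C)[c:5](C(F)(F)F)[c:2](=[O:9])[cH:1]1`, how high is the barrier, and what does the word barrier stand for here?

Two bonds have to be made, O3-C7 and C2-C1, and no bond breaks outright. O3 is the ketone oxygen of `C[C:6](=[O:3])[C:5](=[C:2]=[O:9])C(F)(F)F`, and C2 is the central carbon of its ketene unit, which carries O9. C7 is the alkyne carbon of `[CH:1]#[C:7]OC` that bears the methoxy group, and C1 is the alkyne carbon that bears hydrogen. The product `CO[c:7]1[cH:1][c:2](=[O:9])[c:5](C(F)(F)F)[c:6](C)[o:3]1` holds a six-membered ring. In the product, O3-C6 drops to a single bond, C5-C2 drops to a single bond, and C6-C5 rises to a double bond. The triple bond C7-C1 drops to a double bond. As drawn, from left to right, this step is a [4+2] cycloaddition of an alpha-oxoketene with an alkyne to a 4H-pyran-4-one.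

Three questions stay open. How high is the saddle point between these two ends? How far does that number move from one kind of energy to the next? Where does the step lead?

A number needs a convention. Unless something else is named, an energy here is an electronic energy at ωB97M-V/def2-TZVP on geometries from B3LYP-D3(BJ)/def2-SVP in the gas phase, and a barrier is counted from the separated molecules. By that convention the step has a barrier of 9.4 kcal/mol in electronic energy above the separated molecules at ωB97M-V/def2-TZVP//B3LYP-D3(BJ)/def2-SVP in the gas phase.

Zero-point energy is the vibrational energy that every molecule keeps in its lowest quantum state. With zero-point energy counted, the step has a barrier of 10.2 kcal/mol in electronic energy with zero-point energy above the separated molecules at ωB97M-V/def2-TZVP//B3LYP-D3(BJ)/def2-SVP in the gas phase. Enthalpy comes next, and the saddle point there has a barrier of 9.9 kcal/mol in enthalpy above the separated molecules at ωB97M-V/def2-TZVP//B3LYP-D3(BJ)/def2-SVP in the gas phase. In free energy with harmonic vibrations, the saddle point has a barrier of 22.4 kcal/mol in free energy (harmonic, 1 atm) above the separated molecules at ωB97M-V/def2-TZVP//B3LYP-D3(BJ)/def2-SVP in the gas phase. Going from electronic energy to free energy (harmonic, 1 atm) at B3LYP-D3(BJ)/def2-SVP in the gas phase raises the barrier, counted from the separated molecules, by 13.0 kcal/mol.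

Low modes are the next setting. Treated after Grimme, they give the saddle point a barrier of 23.3 kcal/mol in free energy (low modes after Grimme, 1 atm) above the separated molecules at ωB97M-V/def2-TZVP//B3LYP-D3(BJ)/def2-SVP in the gas phase. The standard state is the last setting. With the harmonic treatment at that state, the saddle point has a barrier of 20.5 kcal/mol in free energy (harmonic, 1 M) above the separated molecules at ωB97M-V/def2-TZVP//B3LYP-D3(BJ)/def2-SVP in the gas phase. With the low modes after Grimme at that state, it has a barrier of 21.4 kcal/mol in free energy (low modes after Grimme, 1 M) above the separated molecules at ωB97M-V/def2-TZVP//B3LYP-D3(BJ)/def2-SVP in the gas phase.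

Now the other end of the path. The step has a reaction energy in electronic energy between the minima at the two ends of the path at B3LYP-D3(BJ)/def2-SVP in the gas phase that comes to -65.8 kcal/mol. It shows a reaction energy in electronic energy between the minima at the two ends of the path at ωB97M-V/def2-TZVP//B3LYP-D3(BJ)/def2-SVP in the gas phase that comes to -62.7 kcal/mol.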